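How high is the barrier of this step, and how much does that figure depend on the calculation behind it?

Start with the groups at the reacting atoms in the reaction as drawn: `CO[C:3]1=[C:6](OC)[C@H:7](c2ccoc2)[C:8]1=O>>CO[C:3](/[C:6](OC)=[CH:7]\c1ccoc1)=[C:8]=O`.

As drawn, from left to right, this step is an electrocyclic ring opening of a cyclobutenone to a vinylketene.

The reactant, `CO[C:3]1=[C:6](OC)[C@H:7](c2ccoc2)[C:8]1=O`, contains a four-membered ring made of carbon atoms alone. Its members are C3, C6, C7 and C8. C3 and C6 share the ring double bond, and each carries a methoxy group, attached through its oxygen. C7 stands next to C6 and has four single bonds: to C6, to C8, to a hydrogen and to a furyl group. That group is joined through a furan carbon one atom away from the furan oxygen, and C7 is drawn as a stereocentre. C8 is the carbonyl carbon, bonded to C3 and C7, with its oxygen outside the ring.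

Nothing enters or leaves, so reactant and product are isomers. The furan ring and both methoxy groups stay intact. The changes all lie among the four ring carbons. C8-C7 breaks, and this opens the ring. C3-C6 drops to a single bond. C8-C3 rises to a double bond, and C6-C7 rises to a double bond.

The product, `CO[C:3](=[C:8]=O)/[C:6](=[CH:7]\c1ccoc1)OC`, is open-chain and has a ketene unit and a new alkene. C8 now bears its oxygen and C3, with a double bond to each. C3 bears its methoxy group and C6. C6 keeps its methoxy group and is doubly bonded to C7, which bears the hydrogen and the furyl group and is a stereocentre no more.

On geometries from B3LYP-D3(BJ)/def2-SVP throughout: electronic energies in the gas phase, with barriers from the minimum at the reactant end of the path.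

The barrier of this step: 25.9 kcal/mol at B3LYP-D3(BJ)/def2-SVP; 30.8 kcal/mol at ωB97M-V/def2-TZVP; the move, +4.9 kcal/mol.

In its class, 95 steps computed alike, the same change comes to +4.1 kcal/mol in the median and to between +2.9 kcal/mol and +5.1 kcal/mol in eight of ten: this step lies inside that span.

In eight of ten or more of these steps the class's median, added to the barrier at B3LYP-D3(BJ)/def2-SVP, gave the barrier at ωB97M-V/def2-TZVP to within 1.2 kcal/mol: on a next step of the class computed alike allow for that much.

For this step the sum is 30.0 kcal/mol and the barrier at ωB97M-V/def2-TZVP 30.8 kcal/mol: 0.8 kcal/mol apart, within the allowance; without the median added the miss is 4.9 kcal/mol; this step is one of the 95 steps counted.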